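`C[N+:4](=[CH2:6])[N-:9]C(=O)C(F)(F)F.c1coc([C:5]#[CH:1])n1`

A methyl group sits on N4 and a trifluoroacetyl group on N9 in the left-hand partner of `C[N+:4](=[CH2:6])[N-:9]C(=O)C(F)(F)F.c1coc([C:5]#[CH:1])n1>>C[N:4]1[CH2:6][CH:1]=[C:5](c2ncco2)[N:9]1C(=O)C(F)(F)F`, while C6 is a methylene end joined doubly to N4. The formal charges as drawn are positive on N4 and negative on N9. In the other partner, `[CH:1]#[C:5]c1ncco1`, C1 carries a hydrogen and C5 carries an oxazole ring, attached through the ring carbon that stands between oxygen and nitrogen; C1 and C5 are joined by a triple bond.

The step drawn here, read from left to right, is a 1,3-dipolar cycloaddition of an azomethine imine to an alkyne.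

The product, `C[N:4]1[CH2:6][CH:1]=[C:5](c2ncco2)[N:9]1C(=O)C(F)(F)F`, holds a five-membered ring. Two bonds form in it, C6-C1 and N9-C5, so the hydrogen-bearing carbon of the alkyne ends up on the methylene carbon and the oxazole-bearing carbon on the acylated nitrogen. C6-N4 drops to a single bond, and C1-C5 is drawn double in the product. The methyl, trifluoroacetyl and oxazole groups stay on N4, N9 and C5, and the formal charges of N4 and N9 are gone from the product as drawn.

What the drawings leave open concerns the path between the two ends. For what comes, the level is B3LYP-D3(BJ)/def2-SVP in the gas phase, the energies are given in electronic energy and a barrier is counted from the complex of the two partners, unless something else is named. Bond orders are Wiberg bond orders in the IAO basis.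

Where on the path does the transition state lie? 25% of the stretch of the path in which the bonds change lies before the transition state. Is that place early or late? Early or late is judged here by the bond orders: on average the two forming bonds have come 25% of their way at the transition state (early under 40%, late over 60%), which makes it early; the place on the way, in per cent of the stretch, is a second measure.

The bond to look at there is C6-C1, beside N9-C5. 25% into the stretch of the path in which the bonds change, the electronic energy at B3LYP-D3(BJ)/def2-SVP in the gas phase stands at 12.2 kcal/mol above the complex of the two partners; C6-C1 is 2.08 Å long (bond order 0.38), N9-C5 is 2.63 Å long (0.14). Which of the two has come further at this saddle point? At the transition state, N9-C5 is less advanced than C6-C1. The computed step has a 12.2 kcal/mol barrier in electronic energy above the complex of the two partners at B3LYP-D3(BJ)/def2-SVP in the gas phase. Beside it stands a 16.6 kcal/mol barrier in electronic energy above the complex of the two partners at ωB97M-V/def2-TZVP//B3LYP-D3(BJ)/def2-SVP in the gas phase.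

Do C6-C1 and N9-C5 change together or one after the other? Along the path C6-C1 changes before N9-C5. At what point of the stretch does each reach the middle of its change? C6-C1 reaches half of its change at 30% of the stretch of the path in which the bonds change, and N9-C5 reaches half of its change at 70% of that stretch. The path has a single stage.

The acylated nitrogen N9 and the oxazole-bearing C5 are the atoms to look at next. 74% into the stretch of the path in which the bonds change, the electronic energy at B3LYP-D3(BJ)/def2-SVP in the gas phase stands at 10.4 kcal/mol below the complex of the two partners; C6-C1 is 1.55 Å long (bond order 0.95), N9-C5 is 2.00 Å long (0.57). From the point at 74% of that stretch the energy has 38.7 kcal/mol yet to fall to the minimum at the product end of the path. The calculation gives a reaction energy that comes to -49.1 kcal/mol in electronic energy between the minima at the two ends of the path at B3LYP-D3(BJ)/def2-SVP in the gas phase.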